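I look at `C[C:3]1=[CH:9][C:7](=O)[C@@:8]1(C)c1cccnc1` and count the ring. It has four atoms. C3 carries a methyl group and is double-bonded to C9. C9 carries one hydrogen and is joined to C7. C7 is the carbonyl carbon. C8 sits between C7 and C3 in the ring, and it carries a methyl group and a pyridyl ring.

Now the change. C7-C8 breaks. C3-C8 rises to a double bond. C9-C3 drops to a single bond. C7-C9 rises to a double bond, and with the carbonyl oxygen that gives a ketene arm on C3. I commit to this list for both paths, since both start from the same ring and make the same bond changes.

So what differs? Only the alkene geometry. One product is `C/[C:3]([CH:9]=[C:7]=O)=[C:8](\C)c1cccnc1`, the Z-alkene, and I read its pyridyl ring on the same side as the ketene arm. The other is `C/[C:3]([CH:9]=[C:7]=O)=[C:8](/C)c1cccnc1`, the E-alkene, and there the methyl group on C8 stands on that side. The fork lies in which of the two groups on C8 ends up beside the ketene arm.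

The forecaster pictured a conrotatory electrocyclic ring opening. It reasoned that the pyridyl ring would turn inward and the methyl group outward on the Z-alkene path. It reasoned that the E-alkene path would have the reverse rotation. The forecaster expected an inward pyridyl ring to carry some penalty for its size. It judged that this penalty would stay mild next to a linear ketene arm. It reasoned that a methyl group would prefer to turn outward as a donor. It reasoned that an inward pyridyl ring would accept density from the breaking bond through its pi system. The forecaster expected that the Z-alkene path would have the lower barrier.

Unless something else is named, an energy here is an electronic energy at ωB97M-V/def2-TZVP on geometries from B3LYP-D3(BJ)/def2-SVP in the gas phase, and a barrier is counted from the minimum at the reactant end of the path. The blind forecast that the Z-alkene path would have the lower barrier does not hold: the barrier in electronic energy above the minimum at the reactant end of the path at ωB97M-V/def2-TZVP//B3LYP-D3(BJ)/def2-SVP in the gas phase on the E-alkene path, 29.3 kcal/mol, and that on the Z-alkene path, 30.0 kcal/mol, are about the same.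

Now the gap between the two paths: the barrier in electronic energy above the minimum at the reactant end of the path at ωB97M-V/def2-TZVP//B3LYP-D3(BJ)/def2-SVP in the gas phase of the Z-alkene path and that of the E-alkene path lie 0.7 kcal/mol apart, which counts as about the same. The E-alkene path and the Z-alkene path lie too close to name a winner.

Next I go to the transition state and ask about the breaking bond. By bond order is meant the Wiberg bond order in the IAO basis, at B3LYP-D3(BJ)/def2-SVP. For that bond, the two paths are about the same in the C7-C8 distance and the share of its change in bond order that C7-C8 has made, all at the transition state. Where does each transition state stand along its path? The transition state is late in both paths.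

Then I turn to the two ends of each path, the ring and the open alkene. The reaction energy in electronic energy between the minima at the two ends of the path at ωB97M-V/def2-TZVP//B3LYP-D3(BJ)/def2-SVP in the gas phase on the E-alkene path, 1.7 kcal/mol, and that on the Z-alkene path, 1.6 kcal/mol, are about the same.

One check remains on the barriers. The Z-alkene path comes to a barrier of 25.7 kcal/mol in electronic energy above the minimum at the reactant end of the path at B3LYP-D3(BJ)/def2-SVP in the gas phase on the Z-alkene path. The E-alkene path comes to a barrier of 24.5 kcal/mol in electronic energy above the minimum at the reactant end of the path at B3LYP-D3(BJ)/def2-SVP in the gas phase on the E-alkene path.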